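`Cl[C:3]#[N+:7][O-:2].O=C(c1ccco1)[CH:6]=[CH2:5]`

Look at the ring of five atoms in which everything happens here: O2, N7 and C3 from one molecule, C5 and C6 from the other. You get the three-atom piece from `Cl[C:3]#[N+:7][O-:2]`, where C3 carries a chlorine, N7 is drawn with a positive formal charge and O2 with a negative one. You get the two-atom piece from `O=C(c1ccco1)[CH:6]=[CH2:5]`, a vinyl ketone in which C5 is the methylene end and C6 is the carbon bonded to the carbonyl group; a furan ring sits on the other side of that carbonyl group.

What has to happen for the ring to close? Two bonds form. C3-C5 is a new bond between two carbons. O2-C6 is a new bond between the oxygen and the carbon next to the carbonyl group. Inside the partners, C3-N7 drops to a double bond as drawn, and C5-C6 drops to a single bond. The product is `O=C(c1ccco1)[C@@H:6]1[O:2][N:7]=[C:3](Cl)[CH2:5]1`, with the chlorine still on C3 and the furyl ketone still on C6. In the transition state, the ketone's carbonyl group is s-cis to the reacting C5-C6 double bond.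

Now the open questions. Where on the path does the transition state lie? How high is it? Does the path run through in one go, or does it pause somewhere? And how do the two new bonds stand at each point you visit?

Two conventions before you set off. On the energies, barriers are counted from the complex of the two partners; unless something else is named they are given in electronic energy, in the gas phase, at B3LYP-D3(BJ)/def2-SVP. On the bonds, bond orders are Wiberg bond orders in the IAO basis.

Start at the reactant end and look at the two gaps that are to close, the one between the carbons and the one between oxygen and carbon. In the calculation, at 3% of the stretch of the path in which the bonds change the electronic energy at B3LYP-D3(BJ)/def2-SVP in the gas phase is 4.8 kcal/mol above the complex of the two partners, with C3-C5 at 2.57 Å (bond order 0.07), O2-C6 at 2.69 Å (0.05).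

Where is the top? You will find that the transition state comes at 25% of the stretch of the path in which the bonds change. And what does that say about its character? Here judged by how far the bond changes have come, the transition state is early. How high is it? The path's own level has a barrier in electronic energy above the complex of the two partners at B3LYP-D3(BJ)/def2-SVP in the gas phase that comes to 7.2 kcal/mol. Beside it, for the same geometry, stands a barrier in electronic energy above the complex of the two partners at ωB97M-V/def2-TZVP//B3LYP-D3(BJ)/def2-SVP in the gas phase that comes to 10.4 kcal/mol.

Does the system rest anywhere on the far side of the top? The computed profile is plain on this: the path runs in one stage.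

What about the two new bonds on the way? Take each by itself. For the carbon-carbon bond, C3-C5 reaches half of its change at 41% of the stretch of the path in which the bonds change. For the oxygen-carbon bond, O2-C6 reaches half of its change at 58% of that stretch.

Now go on to the product end. Keep your eye on the same two distances and on the energy. There, at 96% of the stretch of the path in which the bonds change the electronic energy at B3LYP-D3(BJ)/def2-SVP in the gas phase is 37.6 kcal/mol below the complex of the two partners, with C3-C5 at 1.53 Å (bond order 0.97), O2-C6 at 1.67 Å (0.80).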